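`O=C(O)c1c(nc(CCCC)n1Cc1ccc2[o:1][c:7]([c:5](Br)c2c1)-[c:4]1[cH:2]ccc[c:6]1-[c:3]1nn(C)nn1)Cl`
`N(C(C)=O)(C(C)=O)c1sc[c:15](n1)-[c:14]1nn[c:16]([SH:11])[n:8]1-[c:12]1[c:13](cc(c[cH:10]1)OC)OC`
`c1cc[c:21](-[c:22]2n[nH][c:18](=S)[n:24]2-[c:17]2[c:20](Br)ccc[cH:19]2)cc1Cl`

The moving part in all three molecules is a single bond between two rings: C4-C7 in compound P, `O=C(O)c1c(nc(CCCC)n1Cc1ccc2[o:1][c:7]([c:5](Br)c2c1)-[c:4]1[cH:2]ccc[c:6]1-[c:3]1nn(C)nn1)Cl`, N8-C12 in compound Q, `N(C(C)=O)(C(C)=O)c1sc[c:15](n1)-[c:14]1nn[c:16]([SH:11])[n:8]1-[c:12]1[c:13](cc(c[cH:10]1)OC)OC`, and N24-C17 in compound R, `c1cc[c:21](-[c:22]2n[nH][c:18](=S)[n:24]2-[c:17]2[c:20](Br)ccc[cH:19]2)cc1Cl`. In each the step is the passage of two joined aromatic rings through one plane. How do the three barriers rank? Both energies and geometries were produced by OrbMol v2, a neural network potential. The answer takes each molecule in turn, starting from its two rings and working outwards, and then gives the energies together.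

In compound P, C4 belongs to a benzene ring and C7 to the furan ring of a benzofuran. The benzene half of that benzofuran carries a methylene link to an imidazole ring, and the imidazole holds a butyl chain, a chlorine and a carboxylic acid group. Around C4-C7 of compound P, C5 bears a bromine, O1 is bare, C6 bears an aryl ring and C2 bears a hydrogen. The aryl ring on C6 is a tetrazole, attached through C3 and carrying a methyl group on a ring nitrogen. In the flat form of compound P C6 lines up with O1, and C2 with C5. The twist about C4-C7 of compound P moves from about 60° through 1° at the top to about 55°. At the top, where C6 of compound P meets O1, C3···O1 is down to 2.59 Å. C6-C3 of compound P turns as well on the way.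

In compound Q, N8 sits in a five-membered triazole ring and C12 in a benzene ring. Around N8-C12 of compound Q, C16 bears a sulfur substituent, C14 bears an aryl ring, C13 bears a methoxy group and C10 bears a hydrogen. The sulfur on C16 carries its own hydrogen, making a thiol, and a second methoxy group stands on the benzene ring opposite C12. The aryl ring on C14 is a thiazole, and that thiazole holds a nitrogen bearing two acetyl groups. In the flat form of compound Q C16 lines up with C10, and C14 with C13. At the top the twist of one ring against the other of compound Q comes to 6°; it is about 65° at the outset and about 60° at the finish. Where C16 of compound Q passes C10, S11···H10 closes to 2.19 Å at the top. The group joined through C14-C15 of compound Q turns as well.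

In compound R, N24 again sits in a five-membered triazole ring and C17 in a benzene ring. Next to the axis of compound R, C20 bears a bromine, C19 bears a hydrogen, C22 bears an aryl ring and C18 bears a sulfur substituent. The sulfur is doubly bonded to C18, and the ring nitrogen beside C18 carries a hydrogen. The aryl ring on C22 is a benzene ring, attached through C21, with a chlorine in a meta position. In the flat form of compound R C22 lines up with C19, and C18 with C20. The angle between the two ring planes of compound R is about 70° at the outset, 9° at the top and about 80° at the finish. On the edge where C22 of compound R faces C19, the closest contact at the top is C21···H19 at 2.17 Å.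

Barriers count from the first minimum, in gas-phase electronic energy. The computation returns a 6.5 kcal/mol barrier for compound P and a barrier of 23.2 kcal/mol for compound Q. The last path carries a 37.0 kcal/mol barrier for compound R. A single starting conformer stands behind each barrier. The end minus the start of compound P is 0.8 kcal/mol, too little to call one the lower. Each molecule has a single computed transition state here, and more may exist. Counted from the start, the final form of compound Q is 3.6 kcal/mol higher. The potential aims to copy ωB97M-V in def2-TZVPD. The end minus the start of compound R comes to 0.5 kcal/mol, and the two count as level. From the lowest barrier to the highest the order is compound P, compound Q, compound R. Compound P turns on a bond between two carbon atoms, and compound Q and compound R each turn on a bond from a ring nitrogen to a benzene carbon. The molecules differ in more than the groups beside the axis.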